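`CO[C:3](=[CH2:9])/[CH:6]=[CH:8]/OC.N#C[C:2]#[CH:5]`

The ring in which the bonds change is, at the saddle point, a ring of six atoms: C9, C3, C6 and C8 from one molecule, C2 and C5 from the other. The reaction as drawn is `CO[C:3](=[CH2:9])/[CH:6]=[CH:8]/OC.N#C[C:2]#[CH:5]>>CO[C:3]1=[CH:6][C@@H:8](OC)[C:2](C#N)=[CH:5][CH2:9]1`. The step drawn here, read from left to right, is a Diels-Alder reaction with an alkyne as the dienophile.

The structures show what has to happen. The diene `[CH2:9]=[C:3](/[CH:6]=[CH:8]/OC)OC` carries one methoxy group on C3 and another on C8, and C9 is its methylene end. The alkyne `[CH:5]#[C:2]C#N` carries a cyano group on C2 and a hydrogen on C5. Two bonds form, C9-C5 and C8-C2. In the product `CO[C:3]1=[CH:6][C@@H:8](OC)[C:2](C#N)=[CH:5][CH2:9]1`, C3-C6 rises to a double bond. C9-C3 drops to a single bond. C6-C8 drops to a single bond. C5-C2, a triple bond in the reactant, stands as a double bond in the product, and C2 keeps its cyano group.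

The saddle point and the minima on both sides were optimised at B3LYP-D3(BJ)/def2-SVP in gas phase, and each further level is a single point on those same structures. How high is the barrier at the level of the geometry? What does each further level do to that number? And what value does the reaction energy take at each level? The level is B3LYP-D3(BJ)/def2-SVP in the gas phase, the energies are given in electronic energy and a barrier is counted from the separated molecules, unless something else is named.

Three further levels are taken up in turn: B3LYP/def2-SVP with the basis set of the optimisation, B3LYP-D3(BJ)/6-31G(d) with another basis set, and ωB97X-D/6-311+G(d,p) with another functional and another basis set. On the first of these, with B3LYP-D3(BJ)/def2-SVP as the reference, B3LYP/def2-SVP//B3LYP-D3(BJ)/def2-SVP gives a barrier, counted from the separated molecules, that is 7.8 kcal/mol higher, in electronic energy in the gas phase. On the second, with B3LYP-D3(BJ)/def2-SVP as the reference, B3LYP-D3(BJ)/6-31G(d)//B3LYP-D3(BJ)/def2-SVP gives a barrier, counted from the separated molecules, that is 1.4 kcal/mol lower, in electronic energy in the gas phase. On the third, with B3LYP-D3(BJ)/def2-SVP as the reference, ωB97X-D/6-311+G(d,p)//B3LYP-D3(BJ)/def2-SVP gives a barrier, counted from the separated molecules, that is 6.8 kcal/mol higher, in electronic energy in the gas phase.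

The barriers themselves come in the same order, each one belonging to its named level and to this one saddle point. The reference value is an 8.9 kcal/mol barrier in electronic energy above the separated molecules at B3LYP-D3(BJ)/def2-SVP in the gas phase. Beside it stands a 16.7 kcal/mol barrier in electronic energy above the separated molecules at B3LYP/def2-SVP//B3LYP-D3(BJ)/def2-SVP in the gas phase. Next comes a 7.5 kcal/mol barrier in electronic energy above the separated molecules at B3LYP-D3(BJ)/6-31G(d)//B3LYP-D3(BJ)/def2-SVP in the gas phase. The fourth value is a 15.7 kcal/mol barrier in electronic energy above the separated molecules at ωB97X-D/6-311+G(d,p)//B3LYP-D3(BJ)/def2-SVP in the gas phase.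

Now the reaction energies, from the same structures and in the same order. The calculation places the step at a -61.2 kcal/mol reaction energy in electronic energy between the separate, relaxed molecules of the two sides at B3LYP-D3(BJ)/def2-SVP in the gas phase. Beside it stands a -54.2 kcal/mol reaction energy in electronic energy between the separate, relaxed molecules of the two sides at B3LYP/def2-SVP//B3LYP-D3(BJ)/def2-SVP in the gas phase. Next comes a -62.7 kcal/mol reaction energy in electronic energy between the separate, relaxed molecules of the two sides at B3LYP-D3(BJ)/6-31G(d)//B3LYP-D3(BJ)/def2-SVP in the gas phase. The fourth value is a -63.1 kcal/mol reaction energy in electronic energy between the separate, relaxed molecules of the two sides at ωB97X-D/6-311+G(d,p)//B3LYP-D3(BJ)/def2-SVP in the gas phase.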